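Note to self, reading the groups off `CC(C)O[C:8]1=[C:7](C)[CH2:2][S:5](=O)(=O)[CH2:9]1>>CC(C)O[C:8]([C:7](C)=[CH2:2])=[CH2:9].O=[S:5]=O`: an isopropoxy group sits on C8, a methyl group sits on C7, and two oxo oxygens sit on S5. As drawn, from left to right, this step is a cheletropic loss of sulfur dioxide from a 3-sulfolene to a diene.

The reactant `C[C:7]1=[C:8](OC(C)C)[CH2:9][S:5](=O)(=O)[CH2:2]1` is a five-membered ring made of C8, C7, C2, S5 and C9. C8 and C7 share the ring's one carbon-carbon double bond, and neither carries a hydrogen. C2 and C9 are methylene groups with two hydrogens each, and S5 bridges them. C2 stands next to the methyl-bearing C7, and C9 stands next to the oxygen-bearing C8, so the two sides of the ring differ as drawn.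

Now the changes, all in the same step. C9-S5 breaks, and C2-S5 breaks. C9-C8 rises to a double bond, C7-C2 rises to a double bond, and C8-C7 drops to a single bond. Nothing new forms between atoms that were apart in the reactant: the three carbon-carbon changes are changes of order along the chain C9, C8, C7, C2. No hydrogen changes its carbon, and the isopropoxy and methyl groups keep their places.

S5 leaves with both its oxo oxygens as sulfur dioxide, `O=S=O`. What is new in the other product, `C=C(C)C(=C)OC(C)C`, is an open chain with two carbon-carbon double bonds, each ending in a methylene group; the ring is gone.

The geometries come from B3LYP-D3(BJ)/def2-SVP; the barriers, electronic energies in the gas phase, count from the reactant at its lowest located minimum. This step's barrier is 17.9 kcal/mol at B3LYP/def2-SVP and 18.0 kcal/mol at B3LYP-D3(BJ)/def2-SVP: it moves by +0.1 kcal/mol. The class's own record, 477 steps computed alike: a median move of 0.0 kcal/mol, eight of ten from -1.0 kcal/mol to +1.1 kcal/mol: this step lies inside that span. The class's median move, 0.0 kcal/mol, is small: what counts on a next step of this class computed alike is the allowance: the barrier at B3LYP/def2-SVP with the median added came within 1.1 kcal/mol of the barrier at B3LYP-D3(BJ)/def2-SVP in eight of ten or more of these steps. For this step too the sum came within the allowance: 17.9 kcal/mol, 0.1 kcal/mol from its barrier at B3LYP-D3(BJ)/def2-SVP. B3LYP-D3(BJ)/def2-SVP puts this step's barrier too low: on the same geometries ωB97M-V/def2-TZVP gives 31.7 kcal/mol.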